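In `C[N+:7](=[CH2:9])[CH2-:6].c1coc([C:3]#[CH:1])n1>>C[N:7]1[CH2:9][CH:1]=[C:3](c2ncco2)[CH2:6]1` the bonds to be made are C9-C1 and C6-C3. As drawn, C1-C3 drops to a double bond and C9-N7 drops to a single bond. C9 and C6 both stay on N7, so a ring of five atoms closes in the product, and the ring on C3 takes no part in the drawn bond changes.

The second reaction of this pair is `C/[N+:7]([CH2-:6])=[CH:9]/[C:10](C)=[O:2].c1coc([C:3]#[CH:1])n1>>C[N:7]1[CH2:6][C:3](c2ncco2)=[CH:1][C@@H:9]1[C:10](C)=[O:2]`. One group differs: the hydrogen on C9 gives way to an acetyl group, while the partner `[CH:1]#[C:3]c1ncco1` stays the same. C9 is an atom that gains a bond, so the change sits directly on a reacting atom. C6 keeps its two hydrogens in both reactions. What does a group on that atom do to the barrier? Does it touch C9-C1 alone, or C6-C3 as well? Where does the step end?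

For the barrier, unless something else is named, an energy here is an electronic energy at ωB97M-V/def2-TZVP on geometries from B3LYP-D3(BJ)/def2-SVP in the gas phase and a barrier is counted from the separated molecules. In the calculation, from the hydrogen member to the acetyl member the barrier in electronic energy above the separated molecules at ωB97M-V/def2-TZVP//B3LYP-D3(BJ)/def2-SVP in the gas phase goes up by 7.4 kcal/mol, from -3.9 kcal/mol to 3.5 kcal/mol.

The saddle points come next. The reacting atoms of the hydrogen member form a ring of five atoms at its transition state, and the transition state of the acetyl member is s-cis, with the oxygen of the non-reacting carbonyl group on the same side of its bond to C9 as the double bond C9-N7.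

The group stands on C9. The bond to ask about next is C9-C1. How long is it in each structure? C9-C1 at the transition state of the hydrogen member, 2.47 Å, is longer than that bond at the transition state of the acetyl member, 2.36 Å. Then the other end of the forming ring: what of C6-C3, on the atom that carries no acetyl group? C6-C3 at the transition state of the hydrogen member, 2.70 Å, is longer than that bond at the transition state of the acetyl member, 2.42 Å. The two new bonds can also be set against each other within each structure. Here C9-C1 at the transition state of the hydrogen member, 2.47 Å, is shorter than C6-C3, 2.70 Å, and C9-C1 at the transition state of the acetyl member, 2.36 Å, is shorter than C6-C3, 2.42 Å.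

For what comes next, by bond order is meant the Wiberg bond order in the IAO basis, at B3LYP-D3(BJ)/def2-SVP. How far have the two new bonds come at each saddle point? The mean share of their change in bond order that the two forming bonds have made at the transition state of the acetyl member, 24%, is larger than that at the transition state of the hydrogen member, 13%. Within the acetyl member the pair can be read directly: at the transition state of the acetyl member, C9-C1 and C6-C3 are about equally far along. And how evenly do the two bonds change in each member? The synchronicity at the transition state of the acetyl member, 0.94, is larger than that at the transition state of the hydrogen member, 0.74. As for the place of these structures on the path, the transition state is early in both members.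

Where does each step end? The reaction energy in electronic energy between the separate, relaxed molecules of the two sides at ωB97M-V/def2-TZVP//B3LYP-D3(BJ)/def2-SVP in the gas phase for the acetyl member, -77.4 kcal/mol, is higher than that for the hydrogen member, -93.7 kcal/mol.

Does the C9-C1 distance at the transition state go along with the barrier here?

In this pair the lower barrier in electronic energy above the separated molecules at ωB97M-V/def2-TZVP//B3LYP-D3(BJ)/def2-SVP in the gas phase goes with the longer C9-C1 distance at the transition state.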